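We begin with the rings of `c1(F)cc(cc[c:4]1[NH:1][C:3]([c:5]1[n:7]coc1C)=[O:6])N1C(=O)c2ccc(cc2C1=O)C`, compound P: a benzene with a methyl group is fused to a five-membered imide, and the imide nitrogen is bonded to a second benzene that bears a fluorine. C4 of that second benzene carries N1, and C3 of the amide is bonded to C5 of an oxazole, whose ring also holds a methyl group and N7. Now `n1c(nc2c([c:11]1[NH:10][C:12](=[O:9])[CH2:13]N1CCCC1)cc[nH]2)SCC(O[C@H]1[C@]2([C@H]3[C@@](CC[C@H]2C)(CCC3=O)[C@H]([C@@H]([C@](C)(C=C)C1)O)C)C)=O`, compound Q: five-, six- and eight-membered carbon rings are fused, and an ester arm runs through a sulfur to a pyrimidine fused to a pyrrole. C11 of that pyrimidine carries N10, and C12 is bonded to C13, a methylene attached to a pyrrolidine nitrogen. The drawings share a core: N1 and N10 each hold a hydrogen, an aromatic ring carbon and a carbonyl carbon. In each the step is a rotation about the bond from carbon to nitrogen of an N-aryl amide. They part at the neighbours: C5 is an aromatic ring carbon bonded to N7, C13 is a saturated carbon, a fluorine flanks C4, and a ring nitrogen flanks C11. OrbMol v2 (a neural network potential) produced both energies and geometries. We take compound P first. In the first minimum C4 of compound P stands on the side of O6, and in the second minimum H1 does. At the saddle point the torsion angle O6-C3-N1-C4 of compound P comes to -65°; it is about 5° in the first minimum and about -165° in the second minimum. C4-N1 of compound P turns as well on the way. At the saddle point C4 and H1 of compound P straddle the carbonyl plane and lean toward O6. At the transition state C3-N1 of compound P comes to 1.44 Å; it is 1.36 Å in the first minimum and 1.37 Å in the second minimum. The angle sum at N1 of compound P reads about 345° at the saddle point, against 360° in the first minimum and 360° in the second minimum. C3-O6 of compound P moves from 1.22 Å through 1.21 Å at the transition state to 1.22 Å. The distance H1···N7 of compound P goes from 2.3 Å in the first minimum to 3.5 Å at the saddle and to 3.9 Å in the second minimum. The potential approximates ωB97M-V in def2-TZVPD. Now we put energies on the board. Numbers mean gas-phase electronic energy, measured from the starting form. We write down a saddle point 16.7 kcal/mol above the start for compound P. One starting conformer of each molecule was followed. The step of compound P ends 4.4 kcal/mol above its start, and beside it we note a return barrier of compound P of 12.3 kcal/mol. We turn to compound Q and follow its amide in the same order. In the first minimum C11 of compound Q stands on the side of O9, and in the second minimum H10 does. C11-N10 of compound Q turns as well on the way. A turn about C12-C13 of compound Q comes with the motion. In the first minimum C12-N10 of compound Q is 1.38 Å, at the saddle point 1.45 Å, in the second minimum 1.38 Å. The board then gets a climb of 10.8 kcal/mol to the saddle point for compound Q. The second minimum of compound Q sits 1.8 kcal/mol above the first. Each molecule has one computed saddle point here, and others may exist. We set the two saddle points side by side. From compound Q to compound P the barrier goes up by 5.9 kcal/mol. Then we look back at the drawings, at the oxazole on C3 and the methylene on C12. These are different molecules, so a gap in barrier need not come from the axis alone.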